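`Brc1ccc([C:9](=[CH2:5])[N-:6][N+:8]#[C:1]c2ccccc2)cc1`

C1-C5 is the bond to be made in `Brc1ccc([C:9](=[CH2:5])[N-:6][N+:8]#[C:1]c2ccccc2)cc1>>Brc1ccc([C:9]2=[N:6][N:8]=[C:1](c3ccccc3)[CH2:5]2)cc1`, and three bonds already present change order: N6-C9, C1-N8 and C9-C5. As drawn, from left to right, this step is a 1,5-electrocyclisation of an N-vinyl nitrile imine.

The reactant, `[CH2:5]=[C:9]([N-:6][N+:8]#[C:1]c1ccccc1)c1ccc(Br)cc1`, contains an open chain of five heavy atoms, with C5 at one end and C1 at the other. C5 is a methylene carbon: it bears two hydrogens and no other substituent, and a double bond joins it to C9. C9 carries a para-bromophenyl group and is joined by a single bond to N6. N6 bears the formal negative charge and has no substituent; a single bond links it to N8. N8 bears the formal positive charge, also has no substituent, and is joined by a triple bond to C1. C1 carries an unsubstituted phenyl group. The two aryl groups therefore stand on C9 and C1, and the bromine sits on the ring attached to C9, para to that attachment.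

The new bond links the two ends of the chain: C1-C5 forms. In the same step, C9-C5 drops to a single bond, N6-C9 rises to a double bond, and C1-N8 drops from a triple to a double bond. The nitrogen-nitrogen bond is drawn single on both sides. Reactant and product contain the same atoms, and no group enters or leaves. The product, `Brc1ccc([C:9]2=[N:6][N:8]=[C:1](c3ccccc3)[CH2:5]2)cc1`, is a five-membered ring of C1, C5, C9, N6 and N8 with no formal charges; its methylene carbon C5 now stands between the two aryl-bearing carbons.

Geometries from B3LYP-D3(BJ)/def2-SVP; on them electronic energies in the gas phase, barriers from the reactant at its lowest located minimum. -1.0 kcal/mol: by so much this step's barrier moves from B3LYP-D3(BJ)/def2-SVP, 16.1 kcal/mol, to B3LYP-D3(BJ)/def2-TZVP, 15.1 kcal/mol. That move has a median of -1.2 kcal/mol in its class (100 steps computed alike) and runs from -1.5 kcal/mol to -0.8 kcal/mol in eight of ten: this step lies inside that span. For a next step of this class computed alike: add the class's median to the barrier at B3LYP-D3(BJ)/def2-SVP and allow for 0.4 kcal/mol: in eight of ten or more of these steps the sum lay that near the barrier at B3LYP-D3(BJ)/def2-TZVP. For this step too the sum came within the allowance: 14.9 kcal/mol, 0.2 kcal/mol from its barrier at B3LYP-D3(BJ)/def2-TZVP; taken as it is, the barrier at B3LYP-D3(BJ)/def2-SVP misses that at B3LYP-D3(BJ)/def2-TZVP by 1.0 kcal/mol; this step is itself among the 100 steps counted.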